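`C[C@@H:2]([CH:5]=[CH2:7])[CH2:3][C:6](C(F)(F)F)=[CH2:4]`

Notes for later, on what the barrier of one saddle point means.

Start with the drawing. C2 is a stereocentre carrying a methyl group, a hydrogen, the vinyl unit made of C5 and C7, and the methylene C3. C3 links to C6, and C6 bears the trifluoromethyl group and the methylene end C4.

The step as drawn: `C[C@@H:2]([CH:5]=[CH2:7])[CH2:3][C:6](C(F)(F)F)=[CH2:4]>>C/[CH:2]=[CH:5]/[CH2:7][CH2:4][C:6](C(F)(F)F)=[CH2:3]`.

The step drawn here, read from left to right, is a Cope rearrangement.

C7-C4 forms and C2-C3 breaks. C5-C2 rises to a double bond, as does C3-C6, while C7-C5 and C6-C4 each drop to a single bond. At the saddle point the reacting atoms form a ring of six atoms, a boat.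

Open questions: how high is this saddle point, which kind of energy do I quote it in, where does the count start, and where does the step end?

For the numbers, here the level is ωB97M-V/def2-TZVP//B3LYP-D3(BJ)/def2-SVP in the gas phase, energies are told in electronic energy and a barrier is measured from the reactant at its lowest located minimum, save where something else is named. The calculation gives a barrier that comes to 43.9 kcal/mol above the reactant at its lowest located minimum, in electronic energy at ωB97M-V/def2-TZVP//B3LYP-D3(BJ)/def2-SVP in the gas phase.

Next in line is zero-point energy, and the step has a barrier that comes to 42.6 kcal/mol above the reactant at its lowest located minimum, in electronic energy with zero-point energy at ωB97M-V/def2-TZVP//B3LYP-D3(BJ)/def2-SVP in the gas phase. The barrier, counted from the reactant at its lowest located minimum, falls by 1.3 kcal/mol when electronic energy with zero-point energy takes the place of electronic energy at B3LYP-D3(BJ)/def2-SVP in the gas phase. Enthalpy is the next kind, where the calculation places a barrier that comes to 42.1 kcal/mol above the reactant at its lowest located minimum, in enthalpy at ωB97M-V/def2-TZVP//B3LYP-D3(BJ)/def2-SVP in the gas phase. The barrier, counted from the reactant at its lowest located minimum, falls by 1.8 kcal/mol when enthalpy takes the place of electronic energy at B3LYP-D3(BJ)/def2-SVP in the gas phase.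

Next comes the quantity that enters transition state theory for a rate constant.

In the harmonic treatment the step carries a barrier that comes to 43.8 kcal/mol above the reactant at its lowest located minimum, in free energy (harmonic, 1 atm) at ωB97M-V/def2-TZVP//B3LYP-D3(BJ)/def2-SVP in the gas phase. The barrier, counted from the reactant at its lowest located minimum, moves by 0.1 kcal/mol when free energy (harmonic, 1 atm) takes the place of electronic energy at B3LYP-D3(BJ)/def2-SVP in the gas phase: the two values count as about the same. Treating the low modes after Grimme brings a barrier that comes to 43.3 kcal/mol above the reactant at its lowest located minimum, in free energy (low modes after Grimme, 1 atm) at ωB97M-V/def2-TZVP//B3LYP-D3(BJ)/def2-SVP in the gas phase. The barrier, counted from the reactant at its lowest located minimum, moves by 0.6 kcal/mol when free energy (low modes after Grimme, 1 atm) takes the place of electronic energy at B3LYP-D3(BJ)/def2-SVP in the gas phase: the two values count as about the same.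

The standard state is the last thing to change. Harmonic again, that change yields a barrier that comes to 43.8 kcal/mol above the reactant at its lowest located minimum, in free energy (harmonic, 1 M) at ωB97M-V/def2-TZVP//B3LYP-D3(BJ)/def2-SVP in the gas phase. With the Grimme low modes it yields a barrier that comes to 43.3 kcal/mol above the reactant at its lowest located minimum, in free energy (low modes after Grimme, 1 M) at ωB97M-V/def2-TZVP//B3LYP-D3(BJ)/def2-SVP in the gas phase.

Now the zero: where does the count start? One molecule reacts, so there are no partners to separate. The other starting point is the end of the path itself, and there the calculation has a barrier that comes to 41.4 kcal/mol above the minimum at the reactant end of the path, in electronic energy at ωB97M-V/def2-TZVP//B3LYP-D3(BJ)/def2-SVP in the gas phase.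

The step shows a reaction energy of -2.9 kcal/mol between the minima at the two ends of the path, in electronic energy at ωB97M-V/def2-TZVP//B3LYP-D3(BJ)/def2-SVP in the gas phase. The path also carries a reaction energy of -2.8 kcal/mol between the minima at the two ends of the path, in electronic energy at B3LYP-D3(BJ)/def2-SVP in the gas phase.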